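In the step `C[S@+:7]([CH2:9][CH:1]=[CH2:4])[CH-:3]c1ccc(C#N)cc1>>C[S:7][C@@H:3](c1ccc(C#N)cc1)[CH2:4][CH:1]=[CH2:9]`, which of C4-C3 and C9-S7 has to be made, which has to be broken, and what stands at the reacting atoms on each side?

As drawn, from left to right, this step is a [2,3]-sigmatropic rearrangement of an allylic sulfonium or ammonium ylide.

C4-C3 has to be made and C9-S7 has to be broken. The molecule on the left is neutral overall and has two formal charges: S7 carries the positive charge, and C3, bonded to it, carries the negative one. S7 bears a methyl group, C3 and the allyl chain through C9, and it is drawn as a stereocentre. The allyl chain runs from the methylene C9 to the methine C1 and on to the terminal methylene C4, with its double bond between C1 and C4. C3 bears one hydrogen and a benzene ring that holds a cyano group para to C3. The molecule on the right is an uncharged sulfide in which S7 has two carbon neighbours, the methyl group and C3. C3 carries hydrogen, S7, the ring and C4, and it is the drawn stereocentre of this side. C4 is a methylene joined to C3 and C1, and the chain ends in the terminal methylene C9. C1-C9 rises to a double bond, and C4-C1 drops to a single bond.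

The comparison is of electronic energies in the gas phase; one set of geometries, optimised at B3LYP-D3(BJ)/def2-SVP, serves both levels; by reaction energy is meant the difference between the reactant and the product, each at its lowest located minimum. This step's reaction energy reads -45.0 kcal/mol at B3LYP-D3(BJ)/def2-SVP and -40.2 kcal/mol at B3LYP-D3(BJ)/def2-TZVP: the reaction energy shifts by +4.8 kcal/mol. Within the class, over 67 counted steps, the shift has its median at +5.5 kcal/mol; +1.5 kcal/mol to +6.6 kcal/mol holds eight of ten; this step, one of those counted, lies inside that span. With a further step of this class in hand, the class's rule gives that step's reaction energy at B3LYP-D3(BJ)/def2-TZVP as the one at B3LYP-D3(BJ)/def2-SVP plus 5.5 kcal/mol, usually to within 4.0 kcal/mol, that span's farthest reach from its median; such a margin covers the move from one level to the other and says nothing of the error left at the second; the margin, 4.0 kcal/mol, is more than half of the median's 5.5 kcal/mol: the rule tells which way the reaction energy shifts rather than by how much. Worked on this step, -45.0 kcal/mol plus 5.5 kcal/mol makes -39.5 kcal/mol, against -40.2 kcal/mol at B3LYP-D3(BJ)/def2-TZVP, a gap of 0.7 kcal/mol, inside the margin; the rule aside, 4.8 kcal/mol separates the value at B3LYP-D3(BJ)/def2-SVP from the value at B3LYP-D3(BJ)/def2-TZVP.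

How often such an estimate holds was counted on some computed cases of the class; for further cases it may hold less often.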